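In `C=CC[N+:2](=[CH2:1])[O-:8].CN(C)C(=O)[C:4]#[CH:9]>>C=CC[N:2]1[CH2:1][CH:9]=[C:4](C(=O)N(C)C)[O:8]1` two bonds have to be made, C1-C9 and O8-C4. C1-C9 joins the methylene carbon of `C=CC[N+:2](=[CH2:1])[O-:8]` to the terminal alkyne carbon of `[CH:9]#[C:4]C(=O)N(C)C`, the one that bears hydrogen; O8-C4 joins the oxygen of `C=CC[N+:2](=[CH2:1])[O-:8]` to the alkyne carbon that carries the dimethylamide group. The step drawn here, read from left to right, is a 1,3-dipolar cycloaddition of a nitrone to an alkyne. In `C=CC[N+:2](=[CH2:1])[O-:8]`, N2 bears a formal positive charge and O8 a formal negative charge, and N2 also holds the allyl group. C1-N2 is drawn double, N2-O8 is drawn single, and in `[CH:9]#[C:4]C(=O)N(C)C` C9-C4 is drawn triple. On the product side both formal charges are gone, C1-N2 drops to a single bond and C9-C4 drops to a double bond. The drawn product `C=CC[N:2]1[CH2:1][CH:9]=[C:4](C(=O)N(C)C)[O:8]1` contains a ring of five atoms, N2, C1, C9, C4 and O8, with the allyl group on N2 and the dimethylamide group on C4.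

The saddle point and the minima on both sides were optimised at B3LYP-D3(BJ)/def2-SVP in gas phase. At the saddle point the reacting atoms form a ring of five atoms. How high is the climb to this saddle point, and how much energy does the whole step release? And how far does each of these numbers differ from level to level when the same optimised structures are used?

Unless the sentence names something else, read every energy as electronic energy at B3LYP-D3(BJ)/def2-SVP in the gas phase and every barrier as measured from the separated molecules. The calculation yields a barrier that comes to 0.9 kcal/mol in electronic energy above the separated molecules at B3LYP-D3(BJ)/def2-SVP in the gas phase for the climb to the saddle point. The whole step comes with a reaction energy that comes to -51.9 kcal/mol in electronic energy between the separate, relaxed molecules of the two sides at B3LYP-D3(BJ)/def2-SVP in the gas phase. The separated molecules are one starting point, and the complex of the two partners is another. Starting from that complex, the climb comes out as a barrier that comes to 11.8 kcal/mol in electronic energy above the complex of the two partners at B3LYP-D3(BJ)/def2-SVP in the gas phase. Counted from the complex of the two partners the barrier in electronic energy at B3LYP-D3(BJ)/def2-SVP in the gas phase is 10.9 kcal/mol higher than counted from the separated molecules. One caution: in a basis of this size each partner borrows the other's basis functions once the two are close, which lowers the complex and the transition state by a few kcal/mol against the separated molecules (basis-set superposition).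

Two further levels enter as single points on the same optimised structures. What does each give for this saddle point and for the whole step? One single point yields a barrier that comes to 8.5 kcal/mol in electronic energy above the separated molecules at B3LYP/6-31G(d)//B3LYP-D3(BJ)/def2-SVP in the gas phase. For the whole step it yields a reaction energy that comes to -47.0 kcal/mol in electronic energy between the separate, relaxed molecules of the two sides at B3LYP/6-31G(d)//B3LYP-D3(BJ)/def2-SVP in the gas phase. Going from B3LYP-D3(BJ)/def2-SVP to B3LYP/6-31G(d)//B3LYP-D3(BJ)/def2-SVP, in electronic energy in the gas phase, raises the barrier, counted from the separated molecules, by 7.6 kcal/mol. The remaining single point yields a barrier that comes to 4.5 kcal/mol in electronic energy above the separated molecules at PBE0-D3(BJ)/def2-TZVP//B3LYP-D3(BJ)/def2-SVP in the gas phase. Its counterpart for the whole step is a reaction energy that comes to -52.8 kcal/mol in electronic energy between the separate, relaxed molecules of the two sides at PBE0-D3(BJ)/def2-TZVP//B3LYP-D3(BJ)/def2-SVP in the gas phase. Going from B3LYP-D3(BJ)/def2-SVP to PBE0-D3(BJ)/def2-TZVP//B3LYP-D3(BJ)/def2-SVP, in electronic energy in the gas phase, raises the barrier, counted from the separated molecules, by 3.6 kcal/mol.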